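The forecaster pictured a bridging azo group on the point of leaving as dinitrogen in a single retro-cycloaddition. The reactant is `CC[C@@H]1[C@@H](C)[C@H:2]2[CH:1]=[N:8][C@:3]1(C)[N:7]=[N:9]2`, a bicycle with C2 and C3 as its bridgeheads. Three bridges join them: the azo unit of N7 and N9, the imine unit of C1 and N8, and a saturated pair of carbons, one bearing an ethyl group and the other a methyl group. C3 carries a further methyl group, and C2 carries a hydrogen. C3 is bonded to N7 and N8, while C2 is bonded to N9 and C1. The bonds C3-N7 and N9-C2 break. N7-N9 rises to a triple bond, and the pair leaves as `N#N`. In the remaining ring, C3-N8 and C2-C1 each rise to a double bond, and C1-N8 drops to a single bond. That ring is `CC[C@H]1C(C)=NC=C[C@@H]1C`.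

The forecaster expected the two breaking bonds to differ. The forecaster reasoned that the methyl group and N8 should support the electron deficiency developing at C3. C3-N7 was therefore expected to stretch somewhat further at the transition state. With less support available at the tertiary C2, N9-C2 was expected to stretch slightly less. Both bonds should be clearly elongated at that point, with neither fully broken. The forecaster judged that the product side should lie strongly downhill and that the atoms of the new conjugated chain should stand nearly in place in the reactant. The forecaster concluded that moderate stretching of the two bonds should suffice, which would put the transition state on the early side. The forecaster argued that loosening two single bonds at once should still need heat, and that the product ring should offer no special stabilization to ease the climb.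

The calculation locates a saddle point with a single imaginary frequency of 495i cm-1. The path opens with C3-N7 measuring 1.52 Å at the reactant end of the path and reaches C3-N7 measuring 1.83 Å at the transition state. The forecast of 2.22 Å for C3-N7 came out 0.39 Å too long. The other breaking bond starts from N9-C2 measuring 1.51 Å at the reactant end of the path and arrives at N9-C2 measuring 1.83 Å at the transition state. The forecast of 2.10 Å for N9-C2 came out 0.27 Å too long. Side by side, C3-N7 at the transition state, 1.83 Å, and N9-C2, 1.83 Å, are about the same.

Lengths are one measure of progress, and bond orders are another. Here by bond order is meant the Wiberg bond order in the IAO basis, by charge the IAO charge, at B3LYP-D3(BJ)/def2-SVP. The saddle point has C3-N7 with a bond order of 0.55 at the transition state and N9-C2 with a bond order of 0.57. Within the ring, the same structure has C3-N8 with a bond order of 1.25, C2-C1 with a bond order of 1.24 and C1-N8 with a bond order of 1.58. The departing nitrogen pair has N7-N9 with a bond order of 2.33. On the scale from reactant to product, C3-N7 has made 40% of its change in bond order, and N9-C2 has made 39% of its change in bond order. The two breaking bonds have made 39% of their change in bond order on average. The blind forecast that the transition state would be early holds: the transition state is early. The path has a single stage. Along the path C3-N7 and N9-C2 change together, with a synchronicity of 0.99 at the transition state. For the motion at the saddle point, of the stretching of the two breaking bonds in the imaginary mode, C3-N7 makes up 47%, and of the stretching of the two breaking bonds in the imaginary mode, N9-C2 makes up 53%.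

There remains the energy of the step. The level is ωB97M-V/def2-TZVP//B3LYP-D3(BJ)/def2-SVP in the gas phase and the energies are given in free energy (low modes after Grimme, 1 atm), unless something else is named; a barrier is counted from the reactant at its lowest located minimum. The step has a reaction energy in free energy (low modes after Grimme, 1 atm) between the separate, relaxed molecules of the two sides at ωB97M-V/def2-TZVP//B3LYP-D3(BJ)/def2-SVP in the gas phase that comes to -49.7 kcal/mol. For the height of the climb, on the geometries optimised at B3LYP-D3(BJ)/def2-SVP, the saddle point's and those of the minima on both sides, the barrier in free energy (low modes after Grimme, 1 atm) above the reactant at its lowest located minimum in the gas phase comes to 5.5 kcal/mol at B3LYP-D3(BJ)/def2-SVP, 5.3 kcal/mol at B3LYP-D3(BJ)/6-31G(d), 4.2 kcal/mol at B3LYP-D3(BJ)/def2-TZVP, 9.3 kcal/mol at ωB97X-D/6-311+G(d,p) and 8.9 kcal/mol at ωB97M-V/def2-TZVP. The blind forecast of 27.0 kcal/mol for the barrier in free energy (low modes after Grimme, 1 atm) above the reactant at its lowest located minimum at ωB97M-V/def2-TZVP//B3LYP-D3(BJ)/def2-SVP in the gas phase came out 18.1 kcal/mol too high.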